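What is the barrier of the step `C[C:4](=[O:1])/[CH:3]=[CH:5]/C(F)(F)F.CC(C)O[CH:7]=[CH2:6]>>CC(C)O[C@H:7]1[O:1][C:4](C)=[CH:3][C@@H:5](C(F)(F)F)[CH2:6]1`, what lengths do its two forming bonds have at the transition state, and is that transition state early, central or late? A forecaster answering blind could see the structures, the bonds that change, the level and the medium, and it could see no number from the calculation. The step drawn here, read from left to right, is a hetero-Diels-Alder reaction of a heterodiene with an alkene. Partner A is `C[C:4](=[O:1])/[CH:3]=[CH:5]/C(F)(F)F`, which bears O1, C3, C4 and C5, and partner B is `[CH2:6]=[CH:7]OC(C)C`, which bears C6 and C7.

Read from the drawing, C5-C6 and O1-C7 are the two bonds that form, and they close a ring of six atoms: C7, O1, C4, C3, C5 and C6. In partner A, C5 bears the trifluoromethyl group and C4 bears a methyl group; in partner B, C7 bears the isopropoxy group and C6 is the methylene end. In the product C3-C4 rises to a double bond, and C4-O1, C5-C3 and C6-C7 each drop to a single bond.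

The forecaster reasoned that the trifluoromethyl group on C5 would pull down the frontier orbitals of partner A. It reasoned that the isopropoxy group on C7 would raise those of partner B. It argued that the resulting orbital gap should be small and should keep the barrier down for two neutral partners. The forecaster assumed that C6 would attack C5 as the nucleophilic end of partner B. It assumed that C7 would pair with O1. C5-C6 should be clearly shortened at the transition state, while O1-C7 should remain long. The forecaster concluded that the transition state should be early because only one new bond would be substantially developed.

The optimised transition state has a single imaginary frequency of 447i cm-1. The new carbon-carbon contact in this structure comes out with a C5-C6 distance of 1.97 Å at the transition state, and the forecast of 2.05 Å for C5-C6 proved 0.08 Å too long, which counts as a hit. The carbon-oxygen contact shows an O1-C7 distance of 2.51 Å. The forecast of 2.65 Å for O1-C7 proved 0.14 Å too long, which counts as a hit. The closed ring has a C5-C6 distance of 1.53 Å at the product end of the path and an O1-C7 distance of 1.44 Å.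

How far have the bonds come? Bond orders are Wiberg bond orders in the IAO basis and charges are IAO charges, at B3LYP-D3(BJ)/def2-SVP. The saddle point carries a C5-C6 bond order of 0.51 at the transition state and an O1-C7 bond order of 0.14. Within partner A the same structure has a C3-C4 bond order of 1.29, a C5-C3 bond order of 1.36 and a C4-O1 bond order of 1.54. Partner B contributes a C6-C7 bond order of 1.39. C5-C6 stands at 51% of its change in bond order, and O1-C7 stands at 15% of its change in bond order. On average the two forming bonds stand at 33% of their change in bond order. The blind forecast that the transition state would be early holds: the transition state is early. Along the path O1-C7 lags behind C5-C6, and the path has a single stage. Of the stretching of the two forming bonds in the imaginary mode, C5-C6 makes up 90%.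

On charge, partner A has taken up 0.34 e of charge at the transition state, and partner B has given up 0.34 e of charge at the transition state. The oxygen atom of the new ring shows a charge of -0.42 e on O1 at the reactant end of the path, beside a charge of -0.52 e on O1 at the transition state.

The climb itself is the last thing to settle. The level is B3LYP-D3(BJ)/def2-TZVP//B3LYP-D3(BJ)/def2-SVP in the gas phase, the energies are given in electronic energy with zero-point energy and a barrier is counted from the separated molecules, unless something else is named. The first cost on the way up is 19.0 kcal/mol of electronic energy to distort partner A into its transition-state shape at B3LYP-D3(BJ)/def2-SVP in the gas phase. The second cost is 10.0 kcal/mol of electronic energy to distort partner B into its transition-state shape at B3LYP-D3(BJ)/def2-SVP in the gas phase. Against these stands an electronic interaction energy of -22.4 kcal/mol between the two distorted partners at the transition state at B3LYP-D3(BJ)/def2-SVP in the gas phase. The 19.0 kcal/mol of electronic energy to distort partner A, the 10.0 kcal/mol of electronic energy to distort partner B and the electronic interaction energy of -22.4 kcal/mol between them add up to the barrier of 6.6 kcal/mol in electronic energy above the separated molecules at B3LYP-D3(BJ)/def2-SVP in the gas phase. The whole step comes with a reaction energy of -24.7 kcal/mol at B3LYP-D3(BJ)/def2-TZVP//B3LYP-D3(BJ)/def2-SVP in the gas phase, in electronic energy with zero-point energy, between the separate, relaxed molecules of the two sides. For the question as posed, the calculation gives a 12.7 kcal/mol barrier at B3LYP-D3(BJ)/def2-TZVP//B3LYP-D3(BJ)/def2-SVP in the gas phase, in electronic energy with zero-point energy, above the separated molecules. The blind forecast of 14.0 kcal/mol for the barrier in electronic energy with zero-point energy above the separated molecules at B3LYP-D3(BJ)/def2-TZVP//B3LYP-D3(BJ)/def2-SVP in the gas phase proved 1.3 kcal/mol too high, which counts as a hit. For steps of this kind the more reliable ωB97M-V/def2-TZVP puts the reaction energy about 7 kcal/mol lower than B3LYP-D3(BJ)/def2-TZVP does, which would make it about -32 kcal/mol with zero-point energy for this step. For steps of this kind ωB97M-V/def2-TZVP puts the barrier about 3 kcal/mol higher than B3LYP-D3(BJ)/def2-TZVP does.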